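`CC[N+:1](=[CH2:6])[C-:7](C#N)[C:3](CC)=[O:4]`

One bond has to be made, C6-O4, and none is drawn as broken: `CC[N+:1](=[CH2:6])[C-:7](C#N)[C:3](CC)=[O:4]>>CC[N:1]1[CH2:6][O:4][C:3](CC)=[C:7]1C#N`. The step drawn here, read from left to right, is a ring closure of an acyl azomethine ylide to a 4-oxazoline. What else changes in the drawing? C7-C3 rises to a double bond. N1-C6 drops to a single bond, and C3-O4 drops to a single bond as well.

Now look at what sits on those atoms. On the left, N1 carries an ethyl group and a formal plus charge. C7 carries a formal minus charge and the cyano group. C3 holds a second ethyl group and the oxygen O4, and C6 is a methylene end. Count round the product and you get a five-membered ring.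

So what do you need to ask? How long is the new bond at the saddle point, and how far has it come? Which of its two atoms shifts in charge on the way there? Where between reactant and product does the saddle point lie? And how high is the climb?

Take the terms now: the bond orders are of Wiberg's kind, in the IAO basis and the charges are IAO charges, at B3LYP-D3(BJ)/def2-SVP. How long is the new bond, then? The optimised saddle point shows a C6-O4 distance of 2.02 Å at the transition state, against a C6-O4 distance of 1.45 Å at the product end of the path. How far has it come? C6-O4 has covered 36% of the way to its product bond order at the transition state, with a C6-O4 bond order of 0.38. And what of the bonds around it? At that point you find a C7-C3 bond order of 1.35, an N1-C6 bond order of 1.44 and a C3-O4 bond order of 1.44.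

What about the charges at the two ends of the new bond? C6 carries a charge of -0.20 e on C6 at the reactant end of the path, then a charge of -0.02 e on C6 at the transition state. O4 carries a charge of -0.47 e on O4 at the reactant end of the path, then a charge of -0.45 e on O4 at the transition state.

Where does all this put the saddle point? The transition state is early, and along the path the bonds change in one stage.

Now the energies: the setting, unless another is named: free energy (low modes after Grimme, 1 atm), M06-2X/def2-TZVP//B3LYP-D3(BJ)/def2-SVP, the gas phase, with a barrier measured from the minimum at the reactant end of the path. How high is the climb? The calculation gives a barrier of 10.8 kcal/mol at M06-2X/def2-TZVP//B3LYP-D3(BJ)/def2-SVP in the gas phase, in free energy (low modes after Grimme, 1 atm), above the minimum at the reactant end of the path. Does a continuum of acetonitrile move it? At B3LYP-D3(BJ)/def2-SVP, in electronic energy, the SMD (solvation model based on density) continuum model of acetonitrile in place of the gas phase moves the barrier, counted from the reactant at its lowest located minimum, by 0.4 kcal/mol: the two values count as about the same. And where does the step end? You arrive at a reaction energy of -5.6 kcal/mol at M06-2X/def2-TZVP//B3LYP-D3(BJ)/def2-SVP in the gas phase, in free energy (low modes after Grimme, 1 atm), between the minima at the two ends of the path.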